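Bonds to make and unmake, labels as in `Cc1cccc([C:8]#[N+:6][S-:3])c1.CO[CH:1]=[CH2:7]>>CO[C@@H:1]1[S:3][N:6]=[C:8](c2cccc(C)c2)[CH2:7]1`: C8-C7 forms, S3-C1 forms, C8-N6 drops to a double bond, C7-C1 drops to a single bond. Nothing on that list breaks outright, and all four changes belong to this one step.

Left partner: a chain of three atoms, C8, N6 and S3, with C8 carrying the aryl ring. N6 has a formal plus charge, S3 has a formal minus charge, and C8 and N6 share a triple bond. The aryl ring has six carbons and a methyl group meta to C8.

Right partner: methyl vinyl ether. C1 carries the methoxy group and one hydrogen, C7 is the methylene end, and these two carbons share a double bond.

Pairing up the ends: the chain offers C8 and S3, the alkene offers C1 and C7, so the drawing alone allows two pairings. The product as drawn joins S3 to C1 and C8 to C7. That puts the methoxy carbon on sulfur and places the methylene between C1 and C8.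

Ring check, walking round the product: C1, S3, N6, C8, C7, back to C1. Five atoms, with sulfur and nitrogen as neighbours.

Atom by atom: C8 keeps the aryl ring and takes on a carbon neighbour. N6 stays bonded to S3, and neither atom has a formal charge in the product. C7 keeps both hydrogens and C1 keeps its hydrogen and methoxy group, so no hydrogen moves anywhere. C1 ends with four different substituents, which makes it a stereocentre, and the product is drawn as one configuration.

Energies are electronic, at B3LYP-D3(BJ)/def2-SVP; the barrier is counted from the complex of the two partners; each number in a solvent rests on single points at the gas-phase geometries and is set against the gas phase; 0.5 kcal/mol or less counts as about the same. The calculation gives this step a barrier of 11.7 kcal/mol in the gas phase. For acetonitrile, the conductor-like model lowers the barrier by 0.5 kcal/mol; SMD lowers it by 0.6 kcal/mol: the first counts as about the same as in the gas phase. For toluene, the conductor-like model lowers the barrier by 0.3 kcal/mol; SMD lowers it by 0.2 kcal/mol: both count as about the same as in the gas phase. In the conductor-like model the barrier comes out about the same in acetonitrile and in toluene: 0.2 kcal/mol apart. The charges are IAO charges. The labelled atoms are C8, N6 and S3 of the chain and C1 and C7 of the vinyl unit: C8-C7 and S3-C1 form, C8-N6 drops to a double bond, and C7-C1 drops to a single bond. At the transition state the labelled atoms bear about as much charge, signs aside, as at the reactant end of the path. Take 100 steps computed alike whose labelled atoms bear about as much charge, signs aside, at the transition state: acetonitrile in the conductor-like model lowers the barrier in 46 of them, leaves it about the same in 36 and raises it in 18; this step is among the 36 with about the same barrier; in SMD acetonitrile lowers this step's barrier.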